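`C[BH-:7](C)/[O+:5]=[CH:2]/Cc1cccc(C#N)c1`

Notes to self, groups at the reacting atoms: boron B7 carries two methyl groups and the hydrogen H7 and is bonded to O5, while C2 carries one hydrogen of its own and a methylene group attached to a benzene ring, with a cyano group meta to that methylene on the ring: `C[BH-:7](C)/[O+:5]=[CH:2]/Cc1cccc(C#N)c1>>C[B:7](C)[O:5][CH2:2]Cc1cccc(C#N)c1`.

As drawn, from left to right, this step is a hydride shift from boron to carbon in the Lewis adduct of a borane and a carbonyl compound.

Left side: the reactant is a single molecule with a formal minus on B7 and a formal plus on O5, and O5 is joined to C2 by a double bond. B7 has four neighbours there: the two methyl carbons, H7 and O5. O5 has two, B7 and C2. Right side: the product is a neutral molecule with no formal charges. B7 has three neighbours, the two methyl carbons and O5. C2 has four: two hydrogens, one of them the former H7, the methylene carbon and O5. O5 links the dimethylboron unit to a two-carbon chain that ends at the cyano-bearing ring. On the product side, H7-C2 is the new bond and B7-H7 is gone. C2-O5 drops to a single bond.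

The geometries come from B3LYP-D3(BJ)/def2-SVP and stay the same at both levels; reaction energies are differences between the reactant and the product, each at its lowest located minimum; all energies are electronic energies in the gas phase.

This step's reaction energy reads -49.6 kcal/mol at B3LYP-D3(BJ)/def2-SVP and -48.3 kcal/mol at B3LYP-D3(BJ)/def2-TZVP; that is a shift of +1.3 kcal/mol.

For this class (253 counted steps), the shift has its median at +1.1 kcal/mol; +0.3 kcal/mol to +1.5 kcal/mol holds eight of ten; this step is among those counted and lies inside that span.

For a further step of this class, add 1.1 kcal/mol to the value at B3LYP-D3(BJ)/def2-SVP, and the result estimates its reaction energy at B3LYP-D3(BJ)/def2-TZVP, allowing 0.8 kcal/mol (how far the span above reaches from its median); that margin is on the change of level alone.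

Applied to this step, the rule turns -49.6 kcal/mol into -48.5 kcal/mol (plus 1.1 kcal/mol), where B3LYP-D3(BJ)/def2-TZVP gives -48.3 kcal/mol; the difference, 0.2 kcal/mol, is inside the margin.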